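`c1coc([C:6]2=[CH:5][CH2:7][N:2]=[N:9][CH2:8]2)c1`

Take away the group in question and the two reactions are the same reaction: a six-membered ring holding one carbon-carbon double bond and one nitrogen-nitrogen double bond throws out a molecule of nitrogen and opens to a diene. In both, C8-N9 breaks, C7-N2 breaks, and N2 and N9 leave as the nitrogen molecule. C8-C6 rises to a double bond, C5-C7 rises to a double bond, N2-N9 rises to a triple bond, and C6-C5 drops to a single bond. Written out for the 2-furyl member, that is `c1coc([C:6]2=[CH:5][CH2:7][N:2]=[N:9][CH2:8]2)c1>>c1coc([C:6]([CH:5]=[CH2:7])=[CH2:8])c1.[N:9]#[N:2]`.

What differs is the group on C6. The 2-furyl member starts from `[CH:5]1=[C:6](c2ccco2)[CH2:8][N:9]=[N:2][CH2:7]1`, the hydrogen member from `[CH:5]1=[CH:6][CH2:8][N:9]=[N:2][CH2:7]1`. C6 itself forms no new bond and loses none as drawn, though both of its ring bonds change order. It stands directly beside C8, the carbon that lets go of N9, and C5 lies between it and C7, the carbon that lets go of N2.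

For anyone planning to make these dienes, three questions come up. How high is the barrier with the furyl group on C6, set against the plain ring? Does C8-N9, right beside the group, look different from C7-N2 at the transition state? And where does the step end in each case?

The energies all stand on one footing: barriers are counted from the reactant at its lowest located minimum; unless something else is named they are given in electronic energy, in the gas phase, at ωB97M-V/def2-TZVP//B3LYP-D3(BJ)/def2-SVP. Now the barrier itself. The 2-furyl member has a barrier of 13.5 kcal/mol in electronic energy above the reactant at its lowest located minimum at ωB97M-V/def2-TZVP//B3LYP-D3(BJ)/def2-SVP in the gas phase for the 2-furyl member. The hydrogen member has a barrier of 12.5 kcal/mol in electronic energy above the reactant at its lowest located minimum at ωB97M-V/def2-TZVP//B3LYP-D3(BJ)/def2-SVP in the gas phase for the hydrogen member. Side by side, the barrier in electronic energy above the reactant at its lowest located minimum at ωB97M-V/def2-TZVP//B3LYP-D3(BJ)/def2-SVP in the gas phase of the 2-furyl member lies 1.1 kcal/mol above that of the hydrogen member.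

For a look inside the two transition states, by bond order is meant the Wiberg bond order in the IAO basis, by charge the IAO charge, at B3LYP-D3(BJ)/def2-SVP. The transition state is early in both members. The bond to take up now is C8-N9, on the carbon beside the group. The 2-furyl member shows a C8-N9 distance of 1.80 Å at the transition state of the 2-furyl member, and the hydrogen member shows a C8-N9 distance of 1.83 Å at the transition state of the hydrogen member. Then comes C7-N2, with C5 between its carbon and C6: C7-N2 at the transition state of the hydrogen member, 1.83 Å, is shorter than that bond at the transition state of the 2-furyl member, 1.88 Å.

Next, set the two breaking bonds of each ring side by side. C8-N9 at the transition state of the 2-furyl member, 1.80 Å, is shorter than C7-N2, 1.88 Å. C8-N9 at the transition state of the hydrogen member, 1.83 Å, and C7-N2, 1.83 Å, are about the same, and at the transition state of the hydrogen member, C7-N2 and C8-N9 are about equally far along.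

The charges on the four atoms of those bonds are the next thing to check, and the two members are about the same in the charge on C8, the charge on C7, the charge on N2 and the charge on N9, all at the transition state.

Where does the step end, with diene and nitrogen apart? The reaction energy in electronic energy between the separate, relaxed molecules of the two sides at ωB97M-V/def2-TZVP//B3LYP-D3(BJ)/def2-SVP in the gas phase for the 2-furyl member, -33.6 kcal/mol, is higher than that for the hydrogen member, -37.0 kcal/mol.

One last look at the two barriers: the barrier in electronic energy above the reactant at its lowest located minimum at B3LYP-D3(BJ)/def2-SVP in the gas phase for the hydrogen member, 9.3 kcal/mol, is lower than that for the 2-furyl member, 10.5 kcal/mol.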